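`c1ccc(-[c:6]2[n:5][n:1][cH:4][n:8][n:3]2)nc1.C[C:11]#[CH:10]>>C[C:11]1=[CH:10][C@@:6]2(c3ccccn3)[N:5]=[N:1][C@@H:4]1[N:8]=[N:3]2`

`Br[c:6]1[n:5][n:1][cH:4][n:8][n:3]1.C[C:11]#[CH:10]>>C[C:11]1=[CH:10][C@:6]2(Br)[N:5]=[N:1][C@H:4]1[N:8]=[N:3]2`

One class holds both reactions shown: taken from left to right as drawn, either one is a Diels-Alder reaction of an azine with an alkyne.

The two reactions differ at a single position: the 2-pyridyl member carries a 2-pyridyl group on C6, joined through a ring carbon of that group, and the bromo member carries a bromine atom there. On the left-hand side of each reaction stand two molecules: a six-membered ring of C6, N5, N1, C4, N8 and N3, with hydrogen on C4, and propyne, whose triple bond C10-C11 has hydrogen on C10 and the methyl group on C11. On the right-hand side stands one bicyclic molecule. It has two bonds that the left-hand side lacks: C6-C10 forms and C4-C11 forms. C6 and C4 are now bridgeheads, linked by three bridges: C10 and C11, N5 and N1, N3 and N8. No link between two atoms is gone. C10-C11 drops to a double bond. In the former ring, C6-N3, C6-N5, N8-C4 and N1-C4 each drop to a single bond, while N3-N8 and N5-N1 each rise to a double bond. The changed group stands directly on an atom whose bonds change, on both sides of the reaction: on the left, C6 is a ring carbon between N3 and N5; on the right, it is a bridgehead bonded to C10, N3 and N5 as well as to that group.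

Both reaction energies are defined alike: the difference between the separate, relaxed molecules of the two sides, with the left-hand side subtracted; the reaction energies compared are electronic ones, for the gas phase; the four numbers rest on the structures optimised at B3LYP-D3(BJ)/def2-SVP; two reaction energies within 1.0 kcal/mol of each other are too close to call; otherwise the more negative one is named as the lower.

Taken at B3LYP-D3(BJ)/def2-SVP, the reaction energy is -40.5 kcal/mol in the 2-pyridyl member's case and -39.5 kcal/mol in the bromo member's; the two differ by 1.0 kcal/mol: too close to call.

At B3LYP-D3(BJ)/def2-TZVP the reaction energy of the 2-pyridyl member is -36.4 kcal/mol and that of the bromo member -35.2 kcal/mol; the difference comes to 1.2 kcal/mol, and the lower value belongs to the 2-pyridyl member.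

Run the bromo member's reaction forwards and the 2-pyridyl member's backwards, on paper: the energy of that exchange is the bromo member's reaction energy less the 2-pyridyl member's.

As the level changes, the 2-pyridyl member's reaction energy shifts by +4.1 kcal/mol, the bromo member's by +4.3 kcal/mol; with its sign, the difference is +1.0 kcal/mol before and +1.2 kcal/mol after the change, 0.2 kcal/mol apart.

In this class, where 100 pairs of 84 reactions are counted, signs aside, the median is 4.9 kcal/mol for a reaction energy's shift and 0.6 kcal/mol for a difference's change, and 1.0 kcal/mol bounds the change in eight pairs out of ten; a lower member can be named at B3LYP-D3(BJ)/def2-SVP in 82 pairs: at B3LYP-D3(BJ)/def2-TZVP the same member is lower in 77, the other in none, and the call is too close in 5; this pair is one of the pairs counted for the class.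

If a pair is a new one of this class, the difference at B3LYP-D3(BJ)/def2-SVP serves as the estimate at B3LYP-D3(BJ)/def2-TZVP, to within 1.0 kcal/mol eight times out of ten; of the 82 ranked pairs the ranking survives in 77; one reaction energy alone shifts by 4.9 kcal/mol in the median, at least double the 0.6 kcal/mol of a difference; the counts compare one setting with the other and give no verdict on either level.

This pair: a change of 0.2 kcal/mol in the difference, within the 1.0 kcal/mol that covers eight pairs in ten; no ranking can be given at B3LYP-D3(BJ)/def2-SVP; at B3LYP-D3(BJ)/def2-TZVP the 2-pyridyl member is the lower.

How often such an estimate holds was counted on some computed cases of the class; for further cases it may hold less often.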